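`C[C:3](c1ccoc1)=[O+:9][BH3-:8]`

I start with the drawing. C3 carries a methyl group and a furan ring, and it is double-bonded to O9. O9 carries B8, and B8 carries H8 and two further hydrogens. O9 has a formal plus charge and B8 a formal minus charge. Here is the step: `C[C:3](c1ccoc1)=[O+:9][BH3-:8]>>C[C@H:3](c1ccoc1)[O:9][BH2:8]`

The step drawn here, read from left to right, is a hydride shift from boron to carbon in the Lewis adduct of a borane and a carbonyl compound.

I commit to the bookkeeping. H8-C3 forms. B8-H8 breaks. C3-O9 drops to a single bond. C3 ends with four different groups on it, and both formal charges are gone.

How hard should this be? The forecaster reasoned that coordination to B8 would leave a large positive charge on C3. It judged that the main cost would lie in the tight ring that H8 crosses. It reasoned that the furan ring would spread the charge and stabilise the adduct, which should raise the barrier somewhat. The forecaster expected an easy shift all the same.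

And the energy of the whole step? The forecaster expected a downhill step. It reasoned that weak B8-H8 and the pi bond of C3-O9 would be traded for strong H8-C3 and strong B8-O9. It thought that the lost furan conjugation would take some of that back.

Now I need numbers, and I fix the convention: energies are given in electronic energy at ωB97M-V/def2-TZVP//B3LYP-D3(BJ)/def2-SVP in the gas phase, unless something else is named, and a barrier is counted from the reactant at its lowest located minimum.

I begin with the bare climb. The calculation gives a barrier in electronic energy above the reactant at its lowest located minimum at ωB97M-V/def2-TZVP//B3LYP-D3(BJ)/def2-SVP in the gas phase that comes to 14.8 kcal/mol. The blind forecast of 9.0 kcal/mol for the barrier in electronic energy above the reactant at its lowest located minimum at ωB97M-V/def2-TZVP//B3LYP-D3(BJ)/def2-SVP in the gas phase was 5.8 kcal/mol too low.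

I go on, one kind of energy at a time. Zero-point energy comes next, and I write down a barrier in electronic energy with zero-point energy above the reactant at its lowest located minimum at ωB97M-V/def2-TZVP//B3LYP-D3(BJ)/def2-SVP in the gas phase that comes to 13.8 kcal/mol. Enthalpy is my next stop, with a barrier in enthalpy above the reactant at its lowest located minimum at ωB97M-V/def2-TZVP//B3LYP-D3(BJ)/def2-SVP in the gas phase that comes to 13.5 kcal/mol. Going from electronic energy to enthalpy at B3LYP-D3(BJ)/def2-SVP in the gas phase lowers the barrier, counted from the reactant at its lowest located minimum, by 1.3 kcal/mol.

Free energy follows, and I note a barrier in free energy (harmonic, 1 atm) above the reactant at its lowest located minimum at ωB97M-V/def2-TZVP//B3LYP-D3(BJ)/def2-SVP in the gas phase that comes to 14.0 kcal/mol. Treating the low modes after Grimme, I note a barrier in free energy (low modes after Grimme, 1 atm) above the reactant at its lowest located minimum at ωB97M-V/def2-TZVP//B3LYP-D3(BJ)/def2-SVP in the gas phase that comes to 14.0 kcal/mol.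

One more choice remains. The standard state of a free energy for dissolved species is the reference concentration at which each species is taken to stand. With that choice, I have a barrier in free energy (harmonic, 1 M) above the reactant at its lowest located minimum at ωB97M-V/def2-TZVP//B3LYP-D3(BJ)/def2-SVP in the gas phase that comes to 14.0 kcal/mol. Making both changes, I settle on a barrier in free energy (low modes after Grimme, 1 M) above the reactant at its lowest located minimum at ωB97M-V/def2-TZVP//B3LYP-D3(BJ)/def2-SVP in the gas phase that comes to 14.0 kcal/mol.

Where does the count start? The minimum at the reactant end of the path is a starting point of its own. From there I take a barrier in electronic energy above the minimum at the reactant end of the path at ωB97M-V/def2-TZVP//B3LYP-D3(BJ)/def2-SVP in the gas phase that comes to 14.2 kcal/mol.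

Where does the step lead? I find a -27.1 kcal/mol reaction energy in electronic energy between the minima at the two ends of the path at B3LYP-D3(BJ)/def2-SVP in the gas phase. The step has a -29.4 kcal/mol reaction energy in electronic energy between the minima at the two ends of the path at ωB97M-V/def2-TZVP//B3LYP-D3(BJ)/def2-SVP in the gas phase. The calculation finds a -28.7 kcal/mol reaction energy in electronic energy between the separate, relaxed molecules of the two sides at ωB97M-V/def2-TZVP//B3LYP-D3(BJ)/def2-SVP in the gas phase. The blind forecast of -30.0 kcal/mol for the reaction energy in electronic energy between the separate, relaxed molecules of the two sides at ωB97M-V/def2-TZVP//B3LYP-D3(BJ)/def2-SVP in the gas phase was 1.3 kcal/mol too low, which counts as a hit.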